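A: Here is the step as drawn: `CCOC(=O)/[CH:5]=[CH:7]/c1cn([C@@H]2O[C@H](CO)[C@@H](O)[C@@H]2O)c(=O)[nH]c1=O.[cH:3]1o[cH:4][cH:9][cH:8]1>>[C@H:4]12O[C@@H:3]([CH:8]=[CH:9]2)[C@@H:7](c2cn(c(=O)[nH]c2=O)[C@@H]2O[C@@H]([C@@H](O)[C@@H]2O)CO)[C@@H:5]1C(=O)OCC`.

B: What sits on the alkene?

A: C5 carries the ethyl ester group and C7 carries the uracil ring, joined through a ring carbon. In the other partner, C3 and C4 flank the ring oxygen, and C8 and C9 lie between them.

B: Which bonds change?

A: C7-C3 and C5-C4 form. C5-C7 becomes single, as do C3-C8 and C9-C4, while C8-C9 turns into a double bond. In the product the ring oxygen bridges C3 and C4. The drawing shows a Diels-Alder reaction.

B: Did anyone reason this through blind?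

A: A forecaster did. The forecaster saw the drawings, the bonds that change, the method and what was asked, but no number.

B: What did it make of the barrier?

A: It reasoned that the furan would give up the special stabilisation of its ring in the adduct. The forecaster argued that this cost would make the step harder than with a simple diene. The forecaster thought the ester group would lower the acceptor orbital of the alkene. It reasoned that the uracil ring would push electron density into the alkene and would reduce its electrophilicity. The alkene should therefore be a moderate dienophile, less activated than a plain acrylate. Substitution at both alkene carbons should add to the cost. From this the forecaster inferred a value for the barrier.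

B: And the two forming bonds?

A: The forecaster expected the largest acceptor coefficient at C7, the carbon beta to the carbonyl. It reasoned that C3 would attack there. C7-C3 should therefore be the shorter bond at the transition state, and C5-C4 should be the longer.

B: Now the calculation. What goes into the energies?

A: For the energies, counting starts at the complex of the two partners, with gas-phase electronic energy. Both energies and geometries were obtained with a neural network potential, OrbMol v2. The potential was trained to match ωB97M-V/def2-TZVPD. A small network taught on related steps at the potential's target DFT level corrected geometries and energies alike.

B: What does the overall step come to?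

A: The overall step carries an energy change of -8.8 kcal/mol between the two end minima.

B: And the climb?

A: The calculation arrives at a 22.8 kcal/mol barrier. The blind forecast of 25.0 kcal/mol for the barrier lies 2.2 kcal/mol over the calculated value. A single arrangement and conformer of the partners was followed, and a lower one may exist.

B: What about the bonds themselves?

A: GFN2-xTB yielded the Wiberg bond orders and the charges. The forming bonds appear as C7-C3 with a bond order of 0.43 in the transition state and C5-C4 with a bond order of 0.31. The alkene bond appears as C5-C7 with a bond order of 1.38.

B: And the furan ring?

A: Its carbons give C3-C8 with a bond order of 1.27, C8-C9 with a bond order of 1.56 and C9-C4 with a bond order of 1.31.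

B: What are the distances of the forming bonds?

A: For reference, the computation yields C7-C3 measuring 1.56 Å at the product end of the path and C5-C4 measuring 1.56 Å in the path's last minimum. Next comes C7-C3 measuring 2.03 Å at the saddle point. The guess of 2.06 Å for C7-C3 is 0.03 Å longer than the calculated value.

B: And the other bond?

A: Here the optimised structure has a C5-C4 separation of 2.20 Å in the transition state. The guess of 2.36 Å for C5-C4 is 0.16 Å longer than the calculated value. The carbonyl group on the alkene lies away from the diene (exo), and the other approach is not told here.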